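`c1ccc([C:1]#[N+:4][N-:9][CH:2]=[CH2:6])cc1`

A phenyl group sits on C1 and a vinyl group sits on N9 in the reaction `c1ccc([C:1]#[N+:4][N-:9][CH:2]=[CH2:6])cc1>>c1ccc([C:1]2=[N:4][N:9]=[CH:2][CH2:6]2)cc1`. The step drawn here, read from left to right, is a 1,5-electrocyclisation of an N-vinyl nitrile imine.

The reactant `c1ccc([C:1]#[N+:4][N-:9][CH:2]=[CH2:6])cc1` is an open chain of five heavy atoms, C1, N4, N9, C2 and C6, with the phenyl group as its one branch. C1 bears the phenyl group and is triply bonded to N4. N4 carries the formal positive charge and N9 the formal negative charge, and these two nitrogens are joined by a bond drawn single. N9 holds no hydrogen. It is bonded to C2, a carbon with one hydrogen, and C2 is doubly bonded to C6, the methylene end of the vinyl group, which has two hydrogens. C1 and C6 are the two ends of the chain.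

One bond forms in this step and none breaks: the new carbon-carbon bond C1-C6 joins the carbon bearing the phenyl group to the methylene end. The triple bond C1-N4 becomes a double bond. N9-C2 rises to a double bond. C2-C6 drops to a single bond. N4-N9 is drawn single on both sides.

The product `c1ccc([C:1]2=[N:4][N:9]=[CH:2][CH2:6]2)cc1` is a neutral five-membered ring, closed by C1-C6. In it C1 bears the phenyl group, C2 keeps its one hydrogen, C6 is a methylene carbon of the ring, and neither nitrogen carries a formal charge.

Both barriers are electronic energies in the gas phase, counted from the reactant at its lowest located minimum, on geometries from B3LYP-D3(BJ)/def2-SVP. Between B3LYP-D3(BJ)/def2-SVP and B3LYP-D3(BJ)/def2-TZVP this step's barrier moves by -1.1 kcal/mol: from 17.6 kcal/mol to 16.5 kcal/mol. The 100 steps of its class computed alike show -1.2 kcal/mol in the median for that change, eight of ten between -1.5 kcal/mol and -0.8 kcal/mol: this step lies inside that span. What to allow for on a next step of this class computed alike: 0.4 kcal/mol around the barrier at B3LYP-D3(BJ)/def2-SVP with the class's median added, as in eight of ten or more of these steps. For this step too the sum came within the allowance: 16.4 kcal/mol, 0.1 kcal/mol from its barrier at B3LYP-D3(BJ)/def2-TZVP; with nothing added the two barriers lie 1.1 kcal/mol apart; this step is one of the 100 steps counted.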